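In `c1ccc(-[n:3]2[n:9][n:2][c:4](-c3ccncc3)[n:1]2)cc1>>c1ccc([N-:3][N+:1]#[C:4]c2ccncc2)cc1.[N:9]#[N:2]`, the bonds that have to break are C4-N2 and N3-N9, while C4-N1 and N9-N2 stay in place and end up drawn as triple bonds. The step drawn here, read from left to right, is a loss of dinitrogen from a 2,5-disubstituted tetrazole to a nitrile imine.

The reactant, `c1ccc(-[n:3]2[n:9][n:2][c:4](-c3ccncc3)[n:1]2)cc1`, is a five-membered ring of four nitrogens and one carbon, running N3, N9, N2, C4, N1 and back to N3. It is drawn with no formal charges. N3 carries a phenyl ring. C4 carries a pyridine ring, joined through the carbon opposite the pyridine nitrogen. N9, N2 and N1 bear no substituent. N9 and N2 are neighbours, lying between N3 on one side and C4 on the other, and N1 closes the ring on the far side, bonded to both C4 and N3.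

C4 starts with three neighbours: N2, N1 and the pyridine carbon. N3 also has three: N9, N1 and the phenyl carbon. Each of the two gives up one ring neighbour: C4 lets go of N2, and N3 lets go of N9. Cutting the ring at these two places frees the pair N9 and N2 as dinitrogen, `N#N`, and opens what remains into a chain. Every bond in the products joins atoms that were already bonded in the ring. In the open chain, `[C:4](#[N+:1][N-:3]c1ccccc1)c1ccncc1`, the phenyl ring stands on N3, the pyridine ring stands on C4, and N1 sits in the middle. C4 and N1 are drawn with a triple bond between them, N1 bears a positive formal charge, and N3 bears a negative one.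

The geometries come from B3LYP-D3(BJ)/def2-SVP; the barriers, electronic energies in the gas phase, count from the reactant at its lowest located minimum. This step's barrier is 38.4 kcal/mol at B3LYP/def2-SVP and 38.6 kcal/mol at B3LYP-D3(BJ)/def2-SVP: it moves by +0.2 kcal/mol. The class's own record, 125 steps computed alike: a median move of 0.0 kcal/mol, eight of ten from -0.5 kcal/mol to +0.2 kcal/mol: this step lies at the upper edge of that span. Between B3LYP/def2-SVP and B3LYP-D3(BJ)/def2-SVP the class's median move is small, 0.0 kcal/mol: on a next step of this class computed alike it is the allowance that counts: 0.5 kcal/mol around the barrier at B3LYP/def2-SVP with the median added, as in eight of ten or more of these steps. Tried on this step: 38.4 kcal/mol expected, 38.6 kcal/mol found at B3LYP-D3(BJ)/def2-SVP: off by 0.2 kcal/mol, inside the allowance.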